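`N#C[C:1]1(C#N)[CH2:4][N:2]1c1ccc(C(F)F)cc1`

Two cyano groups sit on C1, an aryl ring sits on N2, and C4 carries two hydrogens and nothing else: that is what a synthetic chemist picks out of `N#C[C:1]1(C#N)[CH2:4][N:2]1c1ccc(C(F)F)cc1`, and the whole step as drawn is `N#C[C:1]1(C#N)[CH2:4][N:2]1c1ccc(C(F)F)cc1>>N#C[C-:1](C#N)[N+:2](c1ccc(C(F)F)cc1)=[CH2:4]`. As drawn, from left to right, this step is a ring opening of an aziridine to an azomethine ylide.

The reactant has a three-membered ring made of C1, N2 and C4. C1 bears no hydrogen: its four bonds go to the two cyano carbons, to N2 and to C4. N2 also bears no hydrogen, and its three bonds go to C1, to C4 and to one carbon of a benzene ring. That benzene ring carries a difluoromethyl group para to the nitrogen, a carbon with two fluorines and one hydrogen on it. This group stands on none of the reacting atoms. C4 is a plain methylene, bonded to C1 and to N2.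

One bond breaks in this step: C1-C4, the ring side between the methylene and the carbon with the two cyano groups. No new pair of atoms is joined. N2-C4 rises to a double bond. In the product the three-membered ring is gone, and the chain C1, N2, C4 stays open. C4 is now a methylene end, double-bonded to N2. N2 has a formal positive charge and keeps its aryl ring. C1 has a formal negative charge and bears its two cyano groups.

Electronic energies in the gas phase, barriers from the reactant at its lowest located minimum; both levels on geometries from B3LYP-D3(BJ)/def2-SVP. This step's barrier reads 24.7 kcal/mol at B3LYP-D3(BJ)/def2-SVP and 32.9 kcal/mol at ωB97M-V/def2-TZVP, a move by +8.2 kcal/mol. In its class, 57 steps computed alike, the same change comes to +8.1 kcal/mol in the median and to between +7.3 kcal/mol and +8.3 kcal/mol in eight of ten: this step lies inside that span. In eight of ten or more of these steps the class's median, added to the barrier at B3LYP-D3(BJ)/def2-SVP, gave the barrier at ωB97M-V/def2-TZVP to within 0.8 kcal/mol: on a next step of the class computed alike allow for that much. Tried on this step: 32.8 kcal/mol expected, 32.9 kcal/mol found at ωB97M-V/def2-TZVP: off by 0.1 kcal/mol, inside the allowance.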